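`CC(C)(C)O[C:6]([S:7][CH2:5][CH:3]=[CH2:9])=[CH2:2]`

How far along its path does the saddle point of this step lie, and where does that place it among the steps of its class?

The ring of atoms in which the bonds change, C2, C6, S7, C5, C3 and C9, stands at the saddle point of `CC(C)(C)O[C:6]([S:7][CH2:5][CH:3]=[CH2:9])=[CH2:2]>>CC(C)(C)O[C:6](=[S:7])[CH2:2][CH2:9][CH:3]=[CH2:5]`: there the six reacting atoms form a chair. As drawn, from left to right, this step is a Claisen-type [3,3]-sigmatropic rearrangement of an allyl vinyl or allyl aryl ether, sulfide or amine.

The reactant is `[CH2:9]=[CH:3][CH2:5][S:7][C:6](=[CH2:2])OC(C)(C)C`, an open chain with S7 as its link between two carbon units. On one side of S7 stands C6, a carbon with three neighbours: S7, the methylene carbon C2 by a double bond, and the oxygen of a tert-butoxy group. On the other side of S7 stands an allyl group: the methylene carbon C5 is bonded to S7 and to C3, and C3 is joined by a double bond to the terminal methylene carbon C9. The product is `[CH2:5]=[CH:3][CH2:9][CH2:2][C:6](=[S:7])OC(C)(C)C`, also an open chain. In it, C6 carries S7 by a double bond, keeps the tert-butoxy oxygen, and is bonded to C2. From C2 a carbon chain runs on through C9 to C3, and it ends in the double bond between C3 and C5.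

Reading the two structures against each other gives six changes. C2-C9 forms, and this new bond joins the two methylene ends. S7-C5 breaks, and the allyl unit leaves sulfur. C6-S7 rises to a double bond. C5-C3 rises to a double bond. C2-C6 drops to a single bond. C3-C9 drops to a single bond.

As for what the reacting atoms bear, the tert-butoxy group on C6 is the one substituent. Its oxygen stands directly on C6 and lies outside the six reacting atoms, and the three methyl groups stand on the tertiary carbon beyond that oxygen. C2, C5 and C9 each bear two hydrogens in both structures, C3 bears one hydrogen in both, and S7 has no substituent of its own.

Counted from the minimum at the reactant end of the path, the energies are electronic, at B3LYP-D3(BJ)/def2-SVP in the gas phase; how far a bond has come is measured by the share made of its change in Wiberg bond order from end to end of the path. 16.4 kcal/mol is the barrier, -18.3 kcal/mol the reaction energy. The saddle point in numbers: C2-C9 2.22 Å (bond order 0.36) and S7-C5 2.28 Å (bond order 0.50). At the saddle point the two forming and breaking bonds have come 42% of their way on the mean; its class, 2,117 steps computed alike, has a median of 44%, with eight of ten from 37% to 54%: this step lies inside that span. Halved at the median of their reaction energies, -16.3 kcal/mol, these steps show a median of 41% at the saddle points of the more downhill half and of 46% in the other half: in this class the bonds have come less far at the saddle points of the more downhill steps; this step is of the more downhill half. Beside two other classes computed alike, from the most downhill on, each with its median reaction energy and the median of how far the bonds have come at its saddle points: a 1,3-dipolar cycloaddition of an azimine to an alkyne, 158 steps: -51.5 kcal/mol, 30%; this step's class, 2,117 steps: -16.3 kcal/mol, 44%; a loss of dihydrogen from a five-membered ring (a 1,4-elimination across the ring), 128 steps: +10.1 kcal/mol, 47%. Eight of ten or more of the steps of this step's class keep within 10 points of its median; allow for as much on a next step of the class; less far the more downhill that next step is.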